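Start with the ring of `C[c:4]1nc[cH:5][n:2][n:9]1`, which has six atoms, three of them nitrogen. A methyl group sits on C4, and C5 carries a hydrogen. C4 has N9 and the third ring nitrogen as neighbours; C5 has N2 and a carbon bearing a hydrogen. N9 and N2 are bonded to each other, and C4 and C5 have two ring atoms between them on either side. The second molecule, `[CH:7]#[C:8]c1ccccn1`, is a pyridine ring that carries a triple bond: C8 sits on the ring, and C7 bears a hydrogen.

The step as drawn is `C[c:4]1nc[cH:5][n:2][n:9]1.c1ccc([C:8]#[CH:7])nc1>>C[c:4]1nc[cH:5][cH:7][c:8]1-c1ccccn1.[N:2]#[N:9]`. C4-C8 forms and C5-C7 forms, while C4-N9 breaks and N2-C5 breaks. N2 and N9 leave as `N#N`, and the new ring of `C[c:4]1nc[cH:5][cH:7][c:8]1-c1ccccn1` holds C4, C5, C7 and C8. The step drawn here, read from left to right, is a Diels-Alder reaction of a triazine or pyridazine with an alkyne in which dinitrogen leaves in the same kinetic step. From the saddle point the path followed at this level leads down to the aromatic ring and dinitrogen and passes the bicyclic adduct's geometry without stopping at a minimum.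

Two conventions apply from here on. Unless something else is named, an energy here is an electronic energy at B3LYP-D3(BJ)/def2-SVP in the gas phase, and a barrier is counted from the complex of the two partners. Charges are IAO charges and bond orders are Wiberg bond orders in the IAO basis.

Where on the path does the transition state lie? 17% of the stretch of the path in which the bonds change lies before the transition state.

How far have the four bonds come at that saddle point? Early or late is judged here by the bond orders: on average the four forming and breaking bonds have come 20% of their way at the transition state (early under 40%, late over 60%), which makes it early; the place on the way, in per cent of the stretch, is a second measure.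

Which has moved further there, C5-C7 or C4-N9? At the transition state, C4-N9 is less advanced than C5-C7. And which of N2-C5 and C4-C8? N2-C5 and C4-C8 are about equally far along at the transition state.

How high does the saddle point stand? The calculation gives a 26.2 kcal/mol barrier in electronic energy above the complex of the two partners at B3LYP-D3(BJ)/def2-SVP in the gas phase, and beside it stands a 28.9 kcal/mol barrier in electronic energy above the complex of the two partners at ωB97M-V/def2-TZVP//B3LYP-D3(BJ)/def2-SVP in the gas phase.

Do the four bonds change together or one after the other? Along the path C5-C7 changes before N2-C5, and along the path C4-C8 changes before C4-N9. For the two bonds that break, along the path N2-C5 and C4-N9 change together.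

At what share of the stretch does each bond reach the middle of its change? C5-C7 has made half of its change by 26% of the stretch of the path in which the bonds change, and C4-C8 has made half of its change by 39% of that stretch. N2-C5 has made half of its change by 65% of that stretch, and C4-N9 has made half of its change by 66% of that stretch. The path runs in two stages through a single transition state, with no minimum between them.

Now look at C4-C8 and C4-N9 at C4, and at C5-C7 and N2-C5 at C5. Once 50% of the stretch of the path in which the bonds change lies behind, the electronic energy at B3LYP-D3(BJ)/def2-SVP in the gas phase has come to 10.3 kcal/mol below the complex of the two partners; C4-C8 measures 1.69 Å (bond order 0.87), C5-C7 measures 1.53 Å (0.98), C4-N9 measures 1.52 Å (0.91), N2-C5 measures 1.53 Å (0.90).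

Read the same four bonds at C4 and C5 once more. Once 100% of that stretch lies behind, the energy has come to -61.9 kcal/mol; C4-C8 measures 1.43 Å (bond order 1.27), C5-C7 measures 1.41 Å (1.37), C4-N9 measures 2.29 Å (0.09), N2-C5 measures 2.34 Å (0.08). The point at 100% of that stretch is not the path's end: its energy stands 31.1 kcal/mol above the minimum at the product end of the path. The calculation finds a reaction energy in electronic energy between the minima at the two ends of the path at B3LYP-D3(BJ)/def2-SVP in the gas phase that comes to -93.0 kcal/mol.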